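The page starts with the step as drawn: `C[S@@:1](=O)CC#N.C[C:2](=[O:4])[O:7][OH:8]>>C[S@@:1](=O)(CC#N)=[O:8].C[C:2]([OH:4])=[O:7]`. The forecaster pictured one cyclic arrangement in which the lone pair on S1 attacks O8 as O8-O7 stretches and H8 slides across to O4. As drawn, from left to right, this step is an oxidation of a sulfoxide to a sulfone by a peracid. Partner A is `C[S@@:1](=O)CC#N`, which bears S1, and partner B is `C[C:2](=[O:4])[O:7][OH:8]`, which bears C2, O4, O7, O8 and H8. Read off the drawing, two bonds form, S1-O8 and H8-O4, and two break, O8-H8 and O8-O7. Sulfur starts with one oxygen and ends with two.

The forecaster assumed that the leaving fragment departs directly as a carboxylic acid and that no carboxylate appears. The forecaster argued that a sulfoxide sulfur should be much less electron-rich than a sulfide sulfur because its existing sulfur-oxygen bond pulls density away. The cyano group on the attached carbon should withdraw further. The forecaster concluded that S1 should be a reluctant donor. It expected the barrier to be clearly above that of a simple thioether oxidation. The forecaster reasoned that the peracid should still be a good oxygen donor because its leaving fragment is a stabilized carboxylic acid. The forecaster judged that the barrier should come from the balance of these two effects.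

For the transition state the forecaster expected O8-O7 to be well stretched but still unbroken. The hydrogen should have only started to move toward O4, and it should stay closer to O8 with the new contact still long. The forming S1-O8 bond should likewise be incomplete. The forecaster reasoned that bond breaking and bond forming should each be roughly halfway along, and it concluded that the transition state should be central.

Now to the optimised structures. The saddle point comes with a single imaginary frequency of 369i cm-1, and the path has a single stage. Start with the peroxide link, which shows an O8-O7 distance of 1.43 Å at the reactant end of the path, then an O8-O7 distance of 1.84 Å at the transition state. The forecast of 1.90 Å for O8-O7 came out 0.06 Å too long, which counts as a hit. On the hydrogen's way across, the calculation has an O8-H8 distance of 0.99 Å at the reactant end of the path, then an O8-H8 distance of 1.02 Å at the transition state and an H8-O4 distance of 1.58 Å. The forecast of 1.45 Å for H8-O4 came out 0.13 Å too short. At sulfur, the new contact stands at an S1-O8 distance of 2.04 Å, against an S1-O8 distance of 1.48 Å at the product end of the path.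

Lengths alone leave open how far each bond has come. The bond orders are of Wiberg's kind, in the IAO basis and the charges are IAO charges, at B3LYP-D3(BJ)/def2-SVP. The saddle point carries an S1-O8 bond order of 0.39 at the transition state and an O8-O7 bond order of 0.47. O8-O7 stands at 52% of its change in bond order, and S1-O8 stands at 35% of its change in bond order. H8-O4 stands at 16% of its change in bond order, and O8-H8 stands at 13% of its change in bond order. The four forming and breaking bonds have made 29% of their change in bond order on average. The blind forecast that the transition state would be central does not hold: this is an early transition state.

As for the sequence, along the path O8-O7 changes before S1-O8, and along the path O8-O7 changes before H8-O4. Along the path H8-O4 and O8-H8 change together. The motion across the saddle point tells the same question from another side: of the stretching of the four forming and breaking bonds in the imaginary mode, O8-O7 makes up 50%, and of the stretching of the four forming and breaking bonds in the imaginary mode, S1-O8 makes up 42%. Between the two molecules, partner A has given up 0.45 e of charge at the transition state, and partner B has taken up 0.45 e of charge at the transition state.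

That leaves the energy. What follows is electronic energy at PBE0-D3(BJ)/def2-TZVP on geometries from B3LYP-D3(BJ)/def2-SVP in the gas phase wherever nothing else is named, with each barrier counted from the separated molecules. The whole step ends at a reaction energy in electronic energy between the separate, relaxed molecules of the two sides at PBE0-D3(BJ)/def2-TZVP//B3LYP-D3(BJ)/def2-SVP in the gas phase that comes to -69.4 kcal/mol. Bending the molecules into place has a price on each side, and the electronic distortion energy of partner A at B3LYP-D3(BJ)/def2-SVP in the gas phase, 2.4 kcal/mol, is smaller than that of partner B, 27.6 kcal/mol. Once they stand in that shape, the calculation has an electronic interaction energy of -20.7 kcal/mol between the two distorted partners at the transition state at B3LYP-D3(BJ)/def2-SVP in the gas phase. The climb comes out as a barrier in electronic energy above the separated molecules at B3LYP-D3(BJ)/def2-SVP in the gas phase that comes to 9.4 kcal/mol. Next comes a barrier in electronic energy above the separated molecules at PBE0-D3(BJ)/def2-TZVP//B3LYP-D3(BJ)/def2-SVP in the gas phase that comes to 12.4 kcal/mol. The blind forecast of 22.0 kcal/mol for the barrier in electronic energy above the separated molecules at PBE0-D3(BJ)/def2-TZVP//B3LYP-D3(BJ)/def2-SVP in the gas phase came out 9.6 kcal/mol too high.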